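The reaction `C[C:2]#[N+:6][CH2-:9].C[C:8]1=[CH:5]C(=O)OC1=O>>C[C:2]1=[N:6][CH2:9][C@H:5]2C(=O)OC(=O)[C@@:8]12C` joins the nitrile ylide `[CH2-:9][N+:6]#[C:2]C` to the cyclic anhydride `C[C:8]1=[CH:5]C(=O)OC1=O`. On the ylide a methyl group sits on C2, the carbon triply bonded to N6, and C9 is a methylene end. In the anhydride a methyl group sits on C8, while C5 carries hydrogen, and these two atoms share the ring double bond. C2-C8 and C9-C5 form, C2-N6 drops from a triple to a double bond, and C8-C5 drops to a single bond. The product holds two fused five-membered rings.

The second reaction differs in one group: `[CH:2]#[N+:6][CH2-:9]` has hydrogen on C2 in place of the methyl group, and the anhydride stays the same. The two reactions are called the methyl member and the hydrogen member. The varied group stands directly on an atom that forms a new bond, and the atom across that bond, C8, carries the other methyl group.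

The forecaster reasoned that the methyl group on C2 would act in two opposing ways. As a weak donor it should make the ylide slightly more nucleophilic and should lower the barrier. The forecaster expected the methyl on C2 to sit over the methyl on C8 as C2-C8 forms, and it expected that contact to cost energy. It reasoned that a group on the nitrile carbon would spread charge and would make that end less willing to pyramidalize, though it mistook the motion: C2 bends to become trigonal planar, not pyramidal. The forecaster concluded that these costs would outweigh the donor effect. The forecaster expected the hydrogen member to have the lower barrier, and it guessed a size for the gap between the two.

Here the level is ωB97M-V/def2-TZVP//B3LYP-D3(BJ)/def2-SVP in the gas phase, energies are told in electronic energy and a barrier is measured from the separated molecules, save where something else is named. As to the direction of the effect, the blind forecast that the hydrogen member would have the lower barrier does not hold: the barrier in electronic energy above the separated molecules at ωB97M-V/def2-TZVP//B3LYP-D3(BJ)/def2-SVP in the gas phase for the methyl member, -5.6 kcal/mol, is lower than that for the hydrogen member, -1.3 kcal/mol. The blind forecast of 2.5 kcal/mol for the gap by which the hydrogen member would lie below the other, both barriers taken in electronic energy above the separated molecules at ωB97M-V/def2-TZVP//B3LYP-D3(BJ)/def2-SVP in the gas phase, came out 6.8 kcal/mol too large. Stated as a difference, the barrier in electronic energy above the separated molecules at ωB97M-V/def2-TZVP//B3LYP-D3(BJ)/def2-SVP in the gas phase of the methyl member lies 4.3 kcal/mol below that of the hydrogen member.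

The transition states come next. The bond orders are of Wiberg's kind, in the IAO basis, at B3LYP-D3(BJ)/def2-SVP. How far has C2-C8, the bond at the varied atom, come? The share of its change in bond order that C2-C8 has made at the transition state of the methyl member, 17%, is smaller than that at the transition state of the hydrogen member, 24%. The next bond to ask about is C9-C5, at the methylene end. The two members are about the same in the share of its change in bond order that C9-C5 has made and the synchronicity, all at the transition state. C2-C8 and C9-C5 are about equally far along at the transition state of the methyl member, and at the transition state of the hydrogen member, C2-C8 and C9-C5 are about equally far along. The two forming bonds have made 17% of their change in bond order on average at the transition state of the methyl member, while the two forming bonds have made 22% of their change in bond order on average at the transition state of the hydrogen member. Along the path, the transition state is early in both members.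

At the product end of the step, the reaction energy in electronic energy between the separate, relaxed molecules of the two sides at ωB97M-V/def2-TZVP//B3LYP-D3(BJ)/def2-SVP in the gas phase for the hydrogen member, -73.4 kcal/mol, is higher than that for the methyl member, -76.5 kcal/mol. Finally, the barrier in electronic energy above the separated molecules at B3LYP-D3(BJ)/def2-SVP in the gas phase for the methyl member, -9.6 kcal/mol, is lower than that for the hydrogen member, -4.2 kcal/mol.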